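In the step `Brc1ccc(C[C:4]#[CH:1])cc1.C1CO[BH:5]O1>>Brc1ccc(C/[CH:4]=[CH:1]/[B:5]2OCCO2)cc1`, C1-B5 and C4-H5 have to form and B5-H5 has to break. As drawn, from left to right, this step is a hydroboration of an alkyne by a free monomeric borane, boron and hydrogen adding to one side over four centres. Partner A is `[CH:1]#[C:4]Cc1ccc(Br)cc1`, which bears C1 and C4, and partner B is `[BH:5]1OCCO1`, which bears H5 and B5. In partner A, C1 is the terminal carbon of the triple bond and carries a hydrogen atom of its own, while C4 bears a methylene group that links it to a benzene ring with a bromine atom in the para position. Partner B is a five-membered ring with two oxygen atoms and two carbon atoms. Its boron atom, B5, is bonded to both oxygens and to H5. C1-C4 is drawn triple on the left and double on the right, and the product has boron on C1 and the former H5 on C4. Bond orders are Wiberg bond orders in the IAO basis and charges are IAO charges, at B3LYP-D3(BJ)/def2-SVP.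

Several matters stay open at this point. How far apart are the reacting atoms at the saddle point? Do the two new bonds grow at one pace? Which partner pays for reaching that geometry? How high is the climb, and where does the step end?

The ends of the path supply the scale, with B5-H5 measuring 1.20 Å at the reactant end of the path on one side and C1-B5 measuring 1.55 Å at the product end of the path and C4-H5 measuring 1.10 Å on the other. The saddle point shows lengths of 1.74 Å for C1-B5 and 1.71 Å for C4-H5 and 1.27 Å for B5-H5 at the transition state. How much of each change in bond order has taken place there? C1-B5 has made 55% of its change in bond order, while C4-H5 has made 18% of its change in bond order, and B5-H5 has made 30% of its change in bond order. The two new bonds can be set side by side: the bond order of C1-B5 at the transition state, 0.56, is larger than that of C4-H5, 0.16, and C1-B5 is further along than C4-H5 at the transition state. Between the two alkyne carbons the structure has a C1-C4 bond order of 2.20 at the transition state. The three forming and breaking bonds have made 34% of their change in bond order on average, and this is an early transition state. The calculation gives a synchronicity of 0.70 at the transition state, and along the path the bonds change in one stage.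

Which pairing of frontier orbitals lies closer, and what happens to the charges on the reacting atoms? The gap from the HOMO of partner A to the LUMO of partner B at B3LYP-D3(BJ)/def2-SVP, 7.5 eV, is larger than the gap from the HOMO of partner B to the LUMO of partner A at B3LYP-D3(BJ)/def2-SVP, 7.0 eV. C4 carries a charge of -0.02 e on C4 at the reactant end of the path and then a charge of 0.13 e on C4 at the transition state. B5 carries a charge of 0.35 e on B5 at the reactant end of the path and then a charge of 0.33 e on B5 at the transition state.

Now the height of the climb. Energies are given in electronic energy at ωB97M-V/def2-TZVP//B3LYP-D3(BJ)/def2-SVP in the gas phase and a barrier is counted from the separated molecules, unless something else is named. The climb comes out as a 31.6 kcal/mol barrier in electronic energy above the separated molecules at ωB97M-V/def2-TZVP//B3LYP-D3(BJ)/def2-SVP in the gas phase. What does it cost to bend each partner into the shape of the saddle point? The electronic distortion energy of partner A at B3LYP-D3(BJ)/def2-SVP in the gas phase, 9.2 kcal/mol, is smaller than that of partner B, 28.4 kcal/mol. The 9.2 kcal/mol of electronic energy to distort partner A, the 28.4 kcal/mol of electronic energy to distort partner B and the electronic interaction energy of -8.1 kcal/mol between them add up to the barrier of 29.5 kcal/mol in electronic energy above the separated molecules at B3LYP-D3(BJ)/def2-SVP in the gas phase. The step ends with a reaction energy of -50.4 kcal/mol in electronic energy between the separate, relaxed molecules of the two sides at ωB97M-V/def2-TZVP//B3LYP-D3(BJ)/def2-SVP in the gas phase.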